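A: Start with `C[c:2]1o[c:4](O)[cH:1][c:7]1O` as drawn. It is a five-membered ring with one oxygen. C2 carries the methyl group, C4 carries a hydroxy group, and these two carbons flank the ring oxygen. C7, next to C2, carries the other hydroxy group, and C1 has only a hydrogen.

B: And the product is `CC12OC1(O)C=C2O`. Which bonds have to change?

A: One new bond, C4-C2, closes across the ring. That gives a three-membered ring made of C2, the oxygen and C4, joined along one edge to a four-membered ring made of C2, C4, C1 and C7. The one double bond left in the drawing lies between C7 and C1.

B: What would somebody say who had only these drawings?

A: The forecaster reasoned that the reactant gives up the delocalisation of its five ring atoms. It reasoned that the two small fused rings of the product should be costly as well. The forecaster concluded that the hydroxy group on C4 and the methyl group on C2 could not make up for this. A very costly climb was therefore expected.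

B: And the place of the saddle point?

A: The forecaster thought that the transition state should look like the bicyclic product, with C2 and C4 already drawn close. The forecaster pictured a single closing motion, so it expected no intermediate and no second event on the way.

B: Then set the conventions before any number.

A: For the energies, energies are given in electronic energy at B3LYP-D3(BJ)/def2-SVP in the gas phase, unless something else is named, and a barrier is counted from the minimum at the reactant end of the path. For the bonding, the bond orders are of Wiberg's kind, in the IAO basis and the charges are IAO charges.

B: Where on the path is the top?

A: According to the calculation, the transition state lies at 30% of the stretch of the path in which the bonds change. The thing to look at there is the gap between the two carbons beside the oxygen: 30% into the stretch of the path in which the bonds change, the electronic energy at B3LYP-D3(BJ)/def2-SVP in the gas phase stands at 80.2 kcal/mol above the minimum at the reactant end of the path; C4-C2 is 1.83 Å long (bond order 0.37).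

B: How high is that as a barrier?

A: The path's own level yields a barrier in electronic energy above the minimum at the reactant end of the path at B3LYP-D3(BJ)/def2-SVP in the gas phase that comes to 80.2 kcal/mol. The single-point check on the same geometry shows a barrier in electronic energy above the minimum at the reactant end of the path at ωB97M-V/def2-TZVP//B3LYP-D3(BJ)/def2-SVP in the gas phase that comes to 77.3 kcal/mol.

B: So, on the height?

A: The blind forecast of 70.0 kcal/mol for the barrier in electronic energy above the minimum at the reactant end of the path at B3LYP-D3(BJ)/def2-SVP in the gas phase came out 10.2 kcal/mol too low.

B: What about the position of the saddle point?

A: Here the answer is plain: the blind forecast that the transition state would be late does not hold: judged by how far the bond changes have come, the transition state is early.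

B: How does the new bond stand at the product end of the stretch?

A: Look again at the same pair of carbons: 99% into the stretch of the path in which the bonds change, the electronic energy at B3LYP-D3(BJ)/def2-SVP in the gas phase stands at 68.8 kcal/mol above the minimum at the reactant end of the path; C4-C2 is 1.48 Å long (bond order 0.86).

B: And how many stages does the path show between those two ends?

A: As to the shape of the path, the blind forecast that the path would run in one stage holds: the path has a single stage.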